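A: What does it do to a shift of hydrogen from carbon to the neighbouring nitrogen when one group on that carbon is exchanged?

B: Draw both cases, please.

A: Here is the 2-hydroxyethyl member: `N#C[C@H:4](CCO)[NH2:9]>>N#C[C-:4](CCO)[NH3+:9]`. C4 carries a cyano group, the amino nitrogen N9, the hydrogen H4 and the 2-hydroxyethyl chain. H4 moves across to N9. N9-H4 forms and C4-H4 breaks. In the product as drawn, C4 has a formal negative charge and N9 a formal positive one.

B: C4, H4 and N9 are the reacting atoms, a ring of three at the transition state. And the other case?

A: The ethynyl member: `C#C[C@@H:4](C#N)[NH2:9]>>C#C[C-:4](C#N)[NH3+:9]`. The cyano group, N9 and H4 stay where they are. Only the fourth group on C4 is exchanged, the chain for an ethynyl group.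

B: The varied group sits directly on an atom that gives up a bond. How high is each climb, and by how much do the two differ?

A: A convention comes before any energy: unless something else is named, an energy here is an electronic energy at ωB97M-V/def2-TZVP on geometries from B3LYP-D3(BJ)/def2-SVP in the gas phase, and a barrier is counted from the minimum at the reactant end of the path. The calculation gives a plain statement: from the ethynyl member to the 2-hydroxyethyl member the barrier in electronic energy above the minimum at the reactant end of the path at ωB97M-V/def2-TZVP//B3LYP-D3(BJ)/def2-SVP in the gas phase goes up by 12.2 kcal/mol, from 63.9 kcal/mol to 76.1 kcal/mol.

B: Now the transition states. The exchanged group stands on C4. C4-H4 is the bond to ask about at the start. How far has it come in each member?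

A: A word on the measure: bond orders are Wiberg bond orders in the IAO basis, at B3LYP-D3(BJ)/def2-SVP. According to the calculation, the two members are about the same in the mean share of their change in bond order that the two forming and breaking bonds have made, the share of its change in bond order that C4-H4 has made and the synchronicity, all at the transition state.

B: That leaves the bond to nitrogen. How far has N9-H4 come in each case?

A: There the calculation sets the two apart: the share of its change in bond order that N9-H4 has made at the transition state of the 2-hydroxyethyl member, 61%, is larger than that at the transition state of the ethynyl member, 55%.

B: Where does the step end? Both products are drawn with separated formal charges, and the negative one sits on the carbon that bears the exchanged group.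

A: For the two ends of the path the calculation gives this comparison: the reaction energy in electronic energy between the minima at the two ends of the path at ωB97M-V/def2-TZVP//B3LYP-D3(BJ)/def2-SVP in the gas phase for the 2-hydroxyethyl member, 46.9 kcal/mol, is higher than that for the ethynyl member, 33.9 kcal/mol.

B: One thing remains. What do the climbs look like at the level of the geometries themselves?

A: For the chain, the calculation gives a 74.1 kcal/mol barrier in electronic energy above the minimum at the reactant end of the path at B3LYP-D3(BJ)/def2-SVP in the gas phase for the 2-hydroxyethyl member.

B: And with the triple bond on C4?

A: There it gives a 60.1 kcal/mol barrier in electronic energy above the minimum at the reactant end of the path at B3LYP-D3(BJ)/def2-SVP in the gas phase for the ethynyl member.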